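`c1ccc(-[c:3]2nc[cH:4][n:1][n:9]2)cc1.CS[C:7]#[CH:8]`

A phenyl group sits on C3 of the triazine, a methylthio group sits on C7 of the alkyne, and C4 and C8 each carry one hydrogen atom: `c1ccc(-[c:3]2nc[cH:4][n:1][n:9]2)cc1.CS[C:7]#[CH:8]>>CS[c:7]1[cH:4]cn[c:3](-c2ccccc2)[cH:8]1.[N:1]#[N:9]`. The step drawn here, read from left to right, is a Diels-Alder reaction of a triazine or pyridazine with an alkyne in which dinitrogen leaves in the same kinetic step. From the saddle point the path followed at this level leads down to the aromatic ring and dinitrogen and passes the bicyclic adduct's geometry without stopping at a minimum. The left side holds two molecules, the triazine `c1ccc(-[c:3]2nc[cH:4][n:1][n:9]2)cc1` and the terminal alkyne `[CH:8]#[C:7]SC`. The triazine is a six-membered aromatic ring of three nitrogen and three carbon atoms. Within it N1 and N9 are bonded to each other, N9 is bonded to C3 and N1 is bonded to C4, and C3 and C4 stand opposite each other across the ring. In the alkyne, C7 and C8 are joined by a triple bond, with C8 at the open end of the chain. The right side also holds two molecules, the pyridine `CS[c:7]1[cH:4]cn[c:3](-c2ccccc2)[cH:8]1` and dinitrogen `[N:1]#[N:9]`. Two carbon-carbon bonds are new there: C3-C8 forms and C4-C7 forms, which closes a six-membered ring. Two carbon-nitrogen bonds are gone: C3-N9 breaks and N1-C4 breaks. N1 and N9 leave the ring as the two atoms of dinitrogen, where N9-N1 is a triple bond. C8-C7 stands in the pyridine ring as a bond between two aromatic carbon atoms. The pyridine places C3 and its phenyl group next to the ring nitrogen, and C7 and its methylthio group opposite that nitrogen. In this class two molecules become two others; for both reaction energies the reactant side's energy is taken off the product side's: a difference between the separate, relaxed molecules of the two sides; the geometries, the harmonic frequencies and the energies all come from one level, B3LYP-D3(BJ)/def2-SVP in the gas phase. The electronic reaction energy of this step, -98.5 kcal/mol, becomes -97.6 kcal/mol with zero-point energy: the correction amounts to +0.9 kcal/mol. Zero-point energy is what vibrations hold even at absolute zero: the correction is the product side's zero-point energy less the reactant side's. Over all 2,071 computed steps in which two molecules become two others, whatever their class, none larger than 23 non-hydrogen atoms, the median correction is +1.2 kcal/mol, four in five from -0.2 kcal/mol to +1.8 kcal/mol; for a similar step of a class not counted here: add 1.2 kcal/mol to its electronic reaction energy; margin 1.4 kcal/mol. A step run backwards has the opposite correction, though, so that estimate holds only for steps like those counted. In this one class 156 steps are counted: median correction +1.0 kcal/mol, four fifths of them between +0.6 kcal/mol and +1.4 kcal/mol; this step lies inside that range. To estimate the reaction energy with zero-point energy of a further step of this class, add 1.0 kcal/mol to its electronic reaction energy and allow 0.4 kcal/mol, that range's farthest reach from its median; what the margin covers is the correction's spread, not the error of a reaction energy. On this step, by the count of molecules alone, -98.5 kcal/mol plus 1.2 kcal/mol gives -97.3 kcal/mol, 0.3 kcal/mol from the computed -97.6 kcal/mol: inside the count's margin of 1.4 kcal/mol. The class's rule on this step: -98.5 kcal/mol plus 1.0 kcal/mol gives -97.5 kcal/mol, 0.1 kcal/mol from the computed -97.6 kcal/mol, inside the class's margin of 0.4 kcal/mol; here the class's rule comes nearer.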